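The reaction `[H]/[N:4]=[CH:6]/[O:9][CH2:2]C=O>>O=C[CH2:2][NH:4][CH:6]=[O:9]` starts from an unbranched open chain of six non-hydrogen atoms, with N4 at one end and the aldehyde oxygen at the other. The methylene carbon C2 stands between that aldehyde group and O9, and it bears two hydrogens. O9 links C2 to C6, a carbon with one hydrogen and a double bond to N4, and N4 bears one hydrogen of its own. In this step a carbon-nitrogen bond forms, a carbon-oxygen bond breaks, a carbon-oxygen single bond becomes a double bond and a carbon-nitrogen double bond becomes a single bond; the steps of its class, steps that start from one molecule, taken from two public data sets and computed anew, all share this pattern of bonds between the same elements. Membership goes by the changing bonds and by which of them share an atom, not by what else the molecule bears; the largest member has 9 non-hydrogen atoms. With O9 and N4 both on C6, the reactant is an imidate. C2 is the carbon that changes partner: N4-C2 forms and O9-C2 breaks in the same step, so the methylene carbon, with the aldehyde group still on it, passes from O9 to N4. C6-O9 rises to a double bond and N4-C6 drops to a single bond. At the saddle point the reacting atoms C2, N4, C6 and O9 form a ring of four atoms. The product is a formamide that carries the aldehyde group on its nitrogen side: N4 now bears C2, C6 and one hydrogen, and O9 is the carbonyl oxygen on C6. Counted from the minimum at the reactant end of the path: electronic energies, gas phase, geometries from B3LYP-D3(BJ)/def2-SVP throughout. The barrier of this step: 50.2 kcal/mol at B3LYP/def2-SVP; 49.7 kcal/mol at B3LYP-D3(BJ)/def2-SVP; the move, -0.5 kcal/mol. That move has a median of -0.5 kcal/mol in its class (50 steps computed alike) and runs from -1.0 kcal/mol to -0.1 kcal/mol in eight of ten: this step lies inside that span. In the median the class hardly moves, by -0.5 kcal/mol: what matters is the allowance; the barrier at B3LYP-D3(BJ)/def2-SVP of a next step computed alike is estimated by its barrier at B3LYP/def2-SVP with the class's median added, give or take 0.5 kcal/mol: in the class itself that held for eight of ten or more of the steps. If nothing is added, this step's barrier at B3LYP/def2-SVP is 0.5 kcal/mol off the one at B3LYP-D3(BJ)/def2-SVP; adding the median gives 49.7 kcal/mol and leaves 0.0 kcal/mol: within the allowance. This step is one of the 50 steps counted.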